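Bonds to make and break in `CC(C)[C:7]#[N+:4][N-:6][C:3](C)=[C:1](C)[CH3:10]>>CC(C)/[CH:7]=[N:4]/[N:6]=[C:3](/C)[C:1](C)=[CH2:10]`: H10-C7 has to form and H10-C10 has to break. As drawn, from left to right, this step is a [1,6] shift of hydrogen from a methyl group, cis to the dipole on the far carbon of the vinyl group, to the nitrile carbon of an N-vinyl nitrile imine, giving an azine. This shift is one of two rival steps of this nitrile imine, and this calculation does not show it to beat the other, ring closure to a 4H-pyrazole. The reactant `C[C:1]([CH3:10])=[C:3](C)[N-:6][N+:4]#[C:7]C(C)C` carries its dipole on C7, N4 and N6. C7 bears an isopropyl group and no hydrogen, and it is triple-bonded to N4, which has the formal positive charge. N6 has the formal negative charge and a single bond to C3. C3 bears a methyl group and is double-bonded to C1. C1 bears two methyl groups; C10 is the carbon of one of them and holds H10. In the product `[CH2:10]=[C:1](C)/[C:3](C)=[N:6]\[N:4]=[CH:7]\C(C)C`, an azine with no formal charges, C7 bears the former H10 beside the isopropyl group, and C10 is a methylene end. C10-C1 rises to a double bond, C3-N6 rises to a double bond, C1-C3 drops to a single bond, and N4-C7 drops from a triple to a double bond. The geometries come from B3LYP-D3(BJ)/def2-SVP; the barriers, electronic energies in the gas phase, count from the reactant at its lowest located minimum. From B3LYP-D3(BJ)/def2-SVP to B3LYP-D3(BJ)/def2-TZVP this step's barrier goes from 23.6 kcal/mol to 24.1 kcal/mol: by +0.5 kcal/mol. Computed alike, 99 steps of its class show a median move of +0.5 kcal/mol; eight of ten moves range from +0.3 kcal/mol to +1.0 kcal/mol: this step lies inside that span. The class's median move is small, +0.5 kcal/mol, so it is the allowance that counts; for a next step computed alike, put the B3LYP-D3(BJ)/def2-TZVP barrier at the B3LYP-D3(BJ)/def2-SVP barrier plus the class's median, allowance 0.5 kcal/mol: of the steps counted, eight of ten or more bear that out. The bare distance between this step's two barriers is 0.5 kcal/mol; the sum with the median is 24.1 kcal/mol, 0.0 kcal/mol the distance left: within the allowance. This step is itself among the 99 steps counted.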